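Student: When someone quotes "the barrier" for this cycloaddition, which number do they mean?

Tutor: Start with the drawings. The diene `Br[C:9]([CH:6]=[CH2:5])=[CH2:2]` has four carbons in a row, C2, C9, C6 and C5, and bromine sits on the inner carbon C9. The alkene `C[C:7]([N+](=O)[O-])=[CH2:1]` carries a methyl group and a nitro group, both on C7, while C1 is a plain methylene end. In the product `C[C@:7]1([N+](=O)[O-])[CH2:2][C:9](Br)=[CH:6][CH2:5][CH2:1]1` there are two new bonds: C5-C1 forms and C2-C7 forms. C6-C9 rises to a double bond, while C2-C9, C5-C6 and C1-C7 drop to single bonds. The reacting atoms make a ring of six at the transition state, and its shape is exo.

From the structures alone, the forecaster reasoned that the nitro group should pull electron density out of the alkene and that the barrier should therefore sit below that of an unsubstituted pair. It thought that the approach to the doubly substituted C7 would cost something, and that the pairing of the bromine-bearing end with the nitro-bearing end would cost something as well. For the reaction energy, the forecaster argued that trading two pi bonds for two sigma bonds in a six-membered ring should release a great deal. It expected the quaternary carbon and the lost conjugation of the nitro group to trim that release.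

Now a convention is needed: barriers are counted from the separated molecules; unless something else is named they are given in electronic energy, in the gas phase, at ωB97M-V/def2-TZVP//B3LYP-D3(BJ)/def2-SVP. For the saddle point the calculation finds a barrier in electronic energy above the separated molecules at ωB97M-V/def2-TZVP//B3LYP-D3(BJ)/def2-SVP in the gas phase that comes to 17.6 kcal/mol. The blind forecast of 19.0 kcal/mol for the barrier in electronic energy above the separated molecules at ωB97M-V/def2-TZVP//B3LYP-D3(BJ)/def2-SVP in the gas phase lies 1.4 kcal/mol over the calculated value and counts as a hit. Across the whole step there is a reaction energy of -50.7 kcal/mol in electronic energy between the separate, relaxed molecules of the two sides at ωB97M-V/def2-TZVP//B3LYP-D3(BJ)/def2-SVP in the gas phase. On that quantity, the blind forecast of -38.0 kcal/mol for the reaction energy in electronic energy between the separate, relaxed molecules of the two sides at ωB97M-V/def2-TZVP//B3LYP-D3(BJ)/def2-SVP in the gas phase lies 12.7 kcal/mol over the calculated value.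

The same saddle point can be quoted in other kinds of energy. Zero-point energy is the vibrational energy that a molecule keeps even in its lowest state. With it included, one obtains a barrier in electronic energy with zero-point energy above the separated molecules at ωB97M-V/def2-TZVP//B3LYP-D3(BJ)/def2-SVP in the gas phase that comes to 19.4 kcal/mol. The next kind yields a barrier in enthalpy above the separated molecules at ωB97M-V/def2-TZVP//B3LYP-D3(BJ)/def2-SVP in the gas phase that comes to 18.7 kcal/mol. Free energy is the following stage, and going from electronic energy to free energy (harmonic, 1 atm) at B3LYP-D3(BJ)/def2-SVP in the gas phase raises the barrier, counted from the separated molecules, by 15.3 kcal/mol. At the better level this stage appears as a barrier in free energy (harmonic, 1 atm) above the separated molecules at ωB97M-V/def2-TZVP//B3LYP-D3(BJ)/def2-SVP in the gas phase that comes to 33.0 kcal/mol. Treating the low modes differently leaves a barrier in free energy (low modes after Grimme, 1 atm) above the separated molecules at ωB97M-V/def2-TZVP//B3LYP-D3(BJ)/def2-SVP in the gas phase that comes to 33.3 kcal/mol. Changing the standard state as well brings a barrier in free energy (low modes after Grimme, 1 M) above the separated molecules at ωB97M-V/def2-TZVP//B3LYP-D3(BJ)/def2-SVP in the gas phase that comes to 31.5 kcal/mol.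

The other choice is the starting point of the count. The two partners can form a complex, and from there the climb is a barrier in electronic energy above the complex of the two partners at ωB97M-V/def2-TZVP//B3LYP-D3(BJ)/def2-SVP in the gas phase that comes to 21.9 kcal/mol. In free energy that same starting point has a barrier in free energy (low modes after Grimme, 1 M) above the complex of the two partners at ωB97M-V/def2-TZVP//B3LYP-D3(BJ)/def2-SVP in the gas phase that comes to 24.8 kcal/mol. At the level of the geometry, counted from the complex of the two partners the barrier in electronic energy at B3LYP-D3(BJ)/def2-SVP in the gas phase is 5.9 kcal/mol higher than counted from the separated molecules. One caution: in a basis of this size each partner borrows the other's basis functions once the two are close, which lowers the complex and the transition state by a few kcal/mol against the separated molecules (basis-set superposition).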